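Look at what sits on the reacting atoms in `C/[N+:5]([CH2-:8])=[CH:7]/[C:9](C)=O.C[C:1]#[C:4]c1ccco1>>C[N:5]1[CH2:8][C:1](C)=[C:4](c2ccco2)[C@H:7]1[C:9](C)=O`. In the left-hand molecule, C7 carries one hydrogen and an acetyl group, whose carbonyl carbon is C9, and C7 is drawn with a double bond to N5. N5 bears a methyl group and the positive charge. C8 is a methylene end on N5 and bears the negative charge. So the charged nitrogen stands between the two carbons C7 and C8. In the alkyne, C1 bears a methyl group and C4 bears a furan ring. As drawn, from left to right, this step is a 1,3-dipolar cycloaddition of an azomethine ylide to an alkyne.

Two bonds form, C7-C4 and C8-C1. The product holds a five-membered ring with one nitrogen in it. Reading across the arrow, C4-C1 is drawn triple on the left and double on the right, C7-N5 goes from double to single, C1 keeps its methyl group, C4 keeps its furan ring and C7 keeps its acetyl group. The drawing leaves open how high the climb is and how the two new bonds share the work.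

For the numbers, energies are given in electronic energy at B3LYP-D3(BJ)/def2-SVP in the gas phase and a barrier is counted from the complex of the two partners, unless something else is named. Also, the bond orders are of Wiberg's kind, in the IAO basis. Start with the distances C7-C4 and C8-C1: at 25% of the stretch of the path in which the bonds change, the electronic energy at B3LYP-D3(BJ)/def2-SVP in the gas phase is 11.8 kcal/mol above the complex of the two partners, with C7-C4 at 2.66 Å (bond order 0.13), C8-C1 at 2.29 Å (0.26).

Where does the transition state lie? The transition state is reached at 28% of the stretch of the path in which the bonds change. The transition state is s-cis: the oxygen of the carbonyl group on C7 stands on the same side of its bond to C7 as the double bond C7-N5.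

How high is the climb? The calculation gives a barrier that comes to 11.9 kcal/mol in electronic energy above the complex of the two partners at B3LYP-D3(BJ)/def2-SVP in the gas phase. Beside it stands a barrier that comes to 13.3 kcal/mol in electronic energy above the complex of the two partners at ωB97M-V/def2-TZVP//B3LYP-D3(BJ)/def2-SVP in the gas phase.

How far have the two forming bonds come at that saddle point, taken on average? The two forming bonds have made 23% of their change in bond order at the transition state, on average: by that measure (under 40% early, over 60% late) it is early; where it lies on the way, in per cent of the stretch, is another measure.

Do C7-C4 and C8-C1 change together, or one after the other? Along the path C8-C1 changes before C7-C4. C8-C1 reaches half of its change at 40% of the stretch of the path in which the bonds change, and C7-C4 reaches half of its change at 65% of that stretch. Along the path the bonds change in one stage.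

Now look again at C7-C4 and C8-C1: at 97% of the stretch of the path in which the bonds change, the electronic energy at B3LYP-D3(BJ)/def2-SVP in the gas phase is 35.2 kcal/mol below the complex of the two partners, with C7-C4 at 1.69 Å (bond order 0.86), C8-C1 at 1.54 Å (0.97). From the point at 97% of that stretch the energy has 17.4 kcal/mol yet to fall to the minimum at the product end of the path. The step as a whole shows a -52.6 kcal/mol reaction energy in electronic energy between the minima at the two ends of the path at B3LYP-D3(BJ)/def2-SVP in the gas phase.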